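Notes to self on a blind forecast, checked item by item. The forecaster had the two drawn molecules, the list of bonds that change, the level and the medium, and what was asked. It had no energy, no length and no bond order from any calculation.

What the drawing gives: `Cl[C:4]([CH:5]=[CH2:2])=[CH2:6].O=C/[CH:1]=[CH:3]/Cl>>O=C[C@@H:1]1[CH2:6][C:4](Cl)=[CH:5][CH2:2][C@H:3]1Cl`. To fix the names, partner A is `[CH2:2]=[CH:5][C:4](=[CH2:6])Cl`, which bears C2, C4, C5 and C6, and partner B is `O=C/[CH:1]=[CH:3]/Cl`, which bears C1 and C3. C2-C3 forms and C6-C1 forms, and the product `O=C[C@@H:1]1[CH2:6][C:4](Cl)=[CH:5][CH2:2][C@H:3]1Cl` has a ring of six carbons. C2-C5 drops to a single bond, C4-C6 drops to a single bond, C3-C1 drops to a single bond, and C5-C4 rises to a double bond. One chlorine stands on C4, the other on C3, and the aldehyde group hangs on C1. At the transition state the reacting atoms form a ring of six atoms, in the endo arrangement and with the aldehyde's carbonyl group s-cis to the C3-C1 double bond.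

Now the forecast itself. The forecaster reasoned that the aldehyde group polarizes the double bond of partner B, so that C3 should be its more electron-hungry end. It thought that the chlorine on C4 would make C6 the richer terminus of partner A. The forecaster argued that C6 pairing with C1 and C2 pairing with C3 would set these two tendencies against each other, so the two new bonds should stay fairly alike in length. It expected the chlorine on C3 to stretch the partial bond there somewhat. Even so, C2-C3 was expected to be the slightly shorter of the two, because the forecaster judged that the polarization of partner B should outweigh that of partner A. For the barrier, the forecaster assumed both partners to be activated and expected a middling height, pushed up somewhat by the chlorine on C3 and by the endo arrangement. With forming bonds that should still be long, the forecaster pictured a transition state early on the path.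

On to the computed saddle point, geometry before energy. The optimised structure has a C2-C3 distance of 2.11 Å at the transition state. For this bond, the forecast of 2.20 Å for C2-C3 came out 0.09 Å too long, which counts as a hit. The other new bond comes with a C6-C1 distance of 2.43 Å. The forecast of 2.34 Å for C6-C1 came out 0.09 Å too short, which counts as a hit. Still, the two forming bonds are less alike in length than the forecaster expected. At the far end the ring has a C2-C3 distance of 1.54 Å at the product end of the path and a C6-C1 distance of 1.55 Å.

How high is the climb? A convention is needed here: energies are given in electronic energy at ωB97M-V/def2-TZVP//B3LYP-D3(BJ)/def2-SVP in the gas phase, unless something else is named, and a barrier is counted from the separated molecules. In the calculation the saddle point stands at a barrier of 18.2 kcal/mol in electronic energy above the separated molecules at ωB97M-V/def2-TZVP//B3LYP-D3(BJ)/def2-SVP in the gas phase. As to that height, the blind forecast of 17.0 kcal/mol for the barrier in electronic energy above the separated molecules at ωB97M-V/def2-TZVP//B3LYP-D3(BJ)/def2-SVP in the gas phase came out 1.2 kcal/mol too low, which counts as a hit.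

What remains is where on the path the saddle point sits. One definition for this: by bond order is meant the Wiberg bond order in the IAO basis, by charge the IAO charge, at B3LYP-D3(BJ)/def2-SVP. Bond by bond, C2-C3 has made 43% of its change in bond order at the transition state, and C6-C1 has made 27% of its change in bond order. On average the two forming bonds stand at 35% of their change in bond order. On the position, the blind forecast that the transition state would be early holds: this is an early transition state.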